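A: Start with the drawing: `CC(C)C[C:7](/[CH:2]=[CH:9]\[CH:8]=[CH2:1])=[C:4]=O>>CC(C)C[C:7]1=[CH:2][CH:9]=[CH:8][CH2:1][C:4]1=O`. C7 carries the isobutyl group and is doubly bonded to C4, the ketene carbon, which bears the oxygen.

B: And the chain on C7?

A: It runs through C2, C9 and C8, each with one hydrogen, to C1, a methylene end with no substituent.

B: Which bonds change?

A: C4-C1 forms, and the product holds a six-membered ring, with the ketone at C4 and the isobutyl group on C7. C4-C7 drops to a single bond, C2-C9 drops to a single bond, and C8-C1 drops to a single bond. C7-C2 rises to a double bond, and C9-C8 rises to a double bond.

As drawn, from left to right, this step is a six-electron ring closure of a dienylketene to a cyclohexa-2,4-dienone.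

B: Where do the structures come from?

A: The saddle point and the minima on both sides were optimised at B3LYP-D3(BJ)/def2-SVP in gas phase. Every other level is a single point on those structures.

B: Two questions, then. How high is the barrier at each level, and how far does each number differ from the one at the level of the geometry?

A: What follows is electronic energy at B3LYP-D3(BJ)/def2-SVP in the gas phase wherever nothing else is named, with each barrier counted from the reactant at its lowest located minimum. For this ring closure, the calculation finds a 10.4 kcal/mol barrier in electronic energy above the reactant at its lowest located minimum at B3LYP-D3(BJ)/def2-SVP in the gas phase.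

B: Now the single points, one level after another.

A: The step starts with an 11.7 kcal/mol barrier in electronic energy above the reactant at its lowest located minimum at B3LYP/6-31G(d)//B3LYP-D3(BJ)/def2-SVP in the gas phase. The next single point brings a 10.3 kcal/mol barrier in electronic energy above the reactant at its lowest located minimum at PBE0-D3(BJ)/def2-TZVP//B3LYP-D3(BJ)/def2-SVP in the gas phase. The third has a 13.0 kcal/mol barrier in electronic energy above the reactant at its lowest located minimum at M06-2X/6-311+G(d,p)//B3LYP-D3(BJ)/def2-SVP in the gas phase. The fourth comes out with a 13.4 kcal/mol barrier in electronic energy above the reactant at its lowest located minimum at ωB97X-D/6-311+G(d,p)//B3LYP-D3(BJ)/def2-SVP in the gas phase.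

B: And the energy between the two sides of the step?

A: The geometry's own level has a reaction energy of -29.9 kcal/mol in electronic energy between the separate, relaxed molecules of the two sides at B3LYP-D3(BJ)/def2-SVP in the gas phase. The single points then give a reaction energy of -29.3 kcal/mol in electronic energy between the separate, relaxed molecules of the two sides at B3LYP/6-31G(d)//B3LYP-D3(BJ)/def2-SVP in the gas phase. Next stands a reaction energy of -31.2 kcal/mol in electronic energy between the separate, relaxed molecules of the two sides at PBE0-D3(BJ)/def2-TZVP//B3LYP-D3(BJ)/def2-SVP in the gas phase. The third entry is a reaction energy of -29.3 kcal/mol in electronic energy between the separate, relaxed molecules of the two sides at M06-2X/6-311+G(d,p)//B3LYP-D3(BJ)/def2-SVP in the gas phase. The fourth is a reaction energy of -30.7 kcal/mol in electronic energy between the separate, relaxed molecules of the two sides at ωB97X-D/6-311+G(d,p)//B3LYP-D3(BJ)/def2-SVP in the gas phase.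

B: Back to the barrier. What separates each level from the level of the geometry?

A: Taking them in the same order, going from B3LYP-D3(BJ)/def2-SVP to B3LYP/6-31G(d)//B3LYP-D3(BJ)/def2-SVP, in electronic energy in the gas phase, raises the barrier, counted from the reactant at its lowest located minimum, by 1.3 kcal/mol.

B: The next one?

A: Here, going from B3LYP-D3(BJ)/def2-SVP to PBE0-D3(BJ)/def2-TZVP//B3LYP-D3(BJ)/def2-SVP, in electronic energy in the gas phase, moves the barrier, counted from the reactant at its lowest located minimum, by 0.1 kcal/mol, which counts as about the same.

B: And the third?

A: For that one, going from B3LYP-D3(BJ)/def2-SVP to M06-2X/6-311+G(d,p)//B3LYP-D3(BJ)/def2-SVP, in electronic energy in the gas phase, raises the barrier, counted from the reactant at its lowest located minimum, by 2.6 kcal/mol.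

B: The last?

A: Going from B3LYP-D3(BJ)/def2-SVP to ωB97X-D/6-311+G(d,p)//B3LYP-D3(BJ)/def2-SVP, in electronic energy in the gas phase, raises the barrier, counted from the reactant at its lowest located minimum, by 3.0 kcal/mol.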